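The reaction as drawn is `C[N-:6][N+:2]#[C:4]C1CCCC1.[CH2:8]=[O:5]>>C[N:6]1[N:2]=[C:4](C2CCCC2)[O:5][CH2:8]1`. On the left, N6 carries a methyl group and a formal negative charge, N2 carries a formal positive charge, and C4 carries a cyclopentyl ring and is joined to N2 by a triple bond. The partner is a carbonyl group with no substituent but hydrogen: C8 is a methylene end and O5 is its oxygen. Two bonds form, C4-O5 and N6-C8, and they close a five-membered ring of N6, N2, C4, O5 and C8. In the same step O5-C8 drops to a single bond, and C4-N2, drawn triple on the left, is drawn double on the right. The step drawn here, read from left to right, is a 1,3-dipolar cycloaddition of a nitrile imine to a carbonyl group. How high is the climb to the saddle point of this step? Which number is meant when its barrier is quoted, and how far do the numbers lie apart when the kind of energy or the method is changed?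

The level is ωB97M-V/def2-TZVP//B3LYP-D3(BJ)/def2-SVP in the gas phase, the energies are given in electronic energy and a barrier is counted from the complex of the two partners, unless something else is named. On that footing the step has a 4.6 kcal/mol barrier above the complex of the two partners, in electronic energy at ωB97M-V/def2-TZVP//B3LYP-D3(BJ)/def2-SVP in the gas phase. Zero-point energy is the next term to enter, and the step then shows a 5.3 kcal/mol barrier above the complex of the two partners, in electronic energy with zero-point energy at ωB97M-V/def2-TZVP//B3LYP-D3(BJ)/def2-SVP in the gas phase. Enthalpy comes next, with a 4.1 kcal/mol barrier above the complex of the two partners, in enthalpy at ωB97M-V/def2-TZVP//B3LYP-D3(BJ)/def2-SVP in the gas phase. Free energy follows, with a 7.2 kcal/mol barrier above the complex of the two partners, in free energy (harmonic, 1 atm) at ωB97M-V/def2-TZVP//B3LYP-D3(BJ)/def2-SVP in the gas phase. On the structures' own level the same passage appears as a shift: the barrier, counted from the complex of the two partners, rises by 2.6 kcal/mol when free energy (harmonic, 1 atm) takes the place of electronic energy at B3LYP-D3(BJ)/def2-SVP in the gas phase. The treatment of low modes after Grimme places the entropy of each vibration between that of a harmonic oscillator and that of a free rotor, closer to the rotor the softer the vibration, while zero-point energy and enthalpy stay harmonic. With it the step shows a 6.6 kcal/mol barrier above the complex of the two partners, in free energy (low modes after Grimme, 1 atm) at ωB97M-V/def2-TZVP//B3LYP-D3(BJ)/def2-SVP in the gas phase. The remaining choice is the standard state. The harmonic treatment at the other standard state gives a 7.2 kcal/mol barrier above the complex of the two partners, in free energy (harmonic, 1 M) at ωB97M-V/def2-TZVP//B3LYP-D3(BJ)/def2-SVP in the gas phase. The low-mode treatment at that standard state gives a 6.6 kcal/mol barrier above the complex of the two partners, in free energy (low modes after Grimme, 1 M) at ωB97M-V/def2-TZVP//B3LYP-D3(BJ)/def2-SVP in the gas phase.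

The next question concerns the method, with the structures held fixed. One set of structures, the saddle point and the minima on both sides as optimised at B3LYP-D3(BJ)/def2-SVP, gives a barrier in electronic energy above the complex of the two partners in the gas phase of 5.0 kcal/mol at B3LYP-D3(BJ)/def2-SVP, 5.1 kcal/mol at M06-2X/6-31G(d), 3.6 kcal/mol at PBE0-D3(BJ)/def2-SVP, 3.3 kcal/mol at PBE0-D3(BJ)/def2-TZVP and 4.6 kcal/mol at ωB97M-V/def2-TZVP. Three shifts place these values against the level of the geometries. In electronic energy in the gas phase, the change from B3LYP-D3(BJ)/def2-SVP to M06-2X/6-31G(d)//B3LYP-D3(BJ)/def2-SVP moves the barrier, counted from the complex of the two partners, by 0.1 kcal/mol: the two values count as about the same. In electronic energy in the gas phase, the change from B3LYP-D3(BJ)/def2-SVP to PBE0-D3(BJ)/def2-SVP//B3LYP-D3(BJ)/def2-SVP lowers the barrier, counted from the complex of the two partners, by 1.4 kcal/mol. In electronic energy in the gas phase, the change from B3LYP-D3(BJ)/def2-SVP to PBE0-D3(BJ)/def2-TZVP//B3LYP-D3(BJ)/def2-SVP lowers the barrier, counted from the complex of the two partners, by 1.7 kcal/mol.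

The step has a reaction energy that comes to -49.7 kcal/mol between the minima at the two ends of the path, in electronic energy at B3LYP-D3(BJ)/def2-SVP in the gas phase. The path shows a reaction energy that comes to -58.6 kcal/mol between the minima at the two ends of the path, in electronic energy at ωB97M-V/def2-TZVP//B3LYP-D3(BJ)/def2-SVP in the gas phase.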